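Trust the drawing before anything else, and read it atom by atom. `COC(=O)[C:4](/[CH:8]=[CH:2]/C1CCC1)=[N+:6]=[N-:5]>>COC(=O)[C:4]1=[CH:8][C@@H:2](C2CCC2)[N:5]=[N:6]1` The methyl ester group sits on C4, and C4 also carries the diazo unit through N6. N6 bears the formal positive charge, and N5, at the open end of that unit, bears the formal negative one. C8 links C4 to C2, with the drawn double bond between C8 and C2. Each of these two carbons carries one hydrogen, and the cyclobutyl ring hangs on C2.

As drawn, from left to right, this step is a 1,5-electrocyclisation of a vinyldiazo compound to a 3H-pyrazole.

The product as drawn holds a five-membered ring. Read round it, the ring runs through C4, C8, C2, N5 and N6. The ester group stays on C4, and the cyclobutyl ring stays on C2. C2 now has four single bonds: to its hydrogen, to the cyclobutyl ring, to C8 and to N5. C2-N5 is the new bond. C2-C8 and C4-N6 each drop to a single bond, and C8-C4 rises to a double bond. N6 and N5 are joined by a double bond on both sides of the arrow, and the drawing says nothing more about that pair.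

That leaves plenty unproved. How high is the barrier, where does the transition state lie, and what separates the two ends in energy? What follows is electronic energy at B3LYP-D3(BJ)/def2-SVP in the gas phase wherever nothing else is named, with each barrier counted from the minimum at the reactant end of the path; the bond orders are of Wiberg's kind, in the IAO basis.

The bond to keep in view is C2-N5. How far apart do C2 and N5 stand on the climb? At 24% of the stretch of the path in which the bonds change the electronic energy at B3LYP-D3(BJ)/def2-SVP in the gas phase is 25.1 kcal/mol above the minimum at the reactant end of the path, with C2-N5 at 2.39 Å (bond order 0.22).

Is that the top, or does the transition state lie somewhere else? The transition state comes at 45% of the stretch of the path in which the bonds change, and judged by how far the bond changes have come, the transition state is central.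

How high is that saddle point, really? The calculation gives a 28.3 kcal/mol barrier in electronic energy above the minimum at the reactant end of the path at B3LYP-D3(BJ)/def2-SVP in the gas phase. Right beside it stands a 28.7 kcal/mol barrier in electronic energy above the minimum at the reactant end of the path at ωB97M-V/def2-TZVP//B3LYP-D3(BJ)/def2-SVP in the gas phase.

Is there any resting place between the two ends, any intermediate to account for? The path has a single stage.

What, then, of C2-N5 at the middle of the stretch? At 50% of the stretch of the path in which the bonds change the electronic energy at B3LYP-D3(BJ)/def2-SVP in the gas phase is 28.2 kcal/mol above the minimum at the reactant end of the path, with C2-N5 at 2.11 Å (bond order 0.51).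

At 50% of that stretch the path is not yet at its end: the energy there lies 28.0 kcal/mol above the minimum at the product end of the path. The step as a whole comes out with a reaction energy of 0.2 kcal/mol in electronic energy between the minima at the two ends of the path at B3LYP-D3(BJ)/def2-SVP in the gas phase. With the geometries unchanged, a better level, ωB97M-V/def2-TZVP, gives this step a reaction energy of -7.4 kcal/mol. In electronic energy the path therefore ends below its start, not above.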